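`CC(=O)O[C:7]1=[C:4](C)[CH2:2][O:8][C:1](=O)[CH2:3]1>>CC(=O)O[C:7]([C:4](C)=[CH2:2])=[CH2:3].O=[C:1]=[O:8]`

`CC(C)(C)[C:7]1=[C:4](C)[CH2:2][O:8][C:1](=O)[CH2:3]1>>CC(C)(C)[C:7]([C:4](C)=[CH2:2])=[CH2:3].O=[C:1]=[O:8]`

The two reactions shown share their class: either one, taken from left to right as drawn, is a retro-hetero-Diels-Alder loss of carbon dioxide from a 3,6-dihydro-2-pyranone to a diene.

The single change between the two structures is the group on C7: the acetoxy member carries an acetoxy group there, the tert-butyl member a tert-butyl group. On the left-hand side of each reaction stands one molecule, a six-membered ring with one ring oxygen and one ring carbonyl group. On the right-hand side stand two molecules, an open-chain diene and carbon dioxide. In both members C3-C1 breaks and C2-O8 breaks, and the ring is gone. The right-hand side has double bonds that the left-hand side lacks: C3-C7 rises to a double bond, C4-C2 rises to a double bond, and O8-C1 rises to a double bond in carbon dioxide. C7-C4 drops to a single bond. On the left-hand side the changed group sits on C7, a ring carbon next to C3, which loses its bond to C1, and C7 is itself an atom whose bonds change. On the right-hand side the group stands on C7 as well, an inner carbon of the diene, bonded to C3 and C4. The acetoxy group is attached through its single-bonded oxygen, the tert-butyl group through its central carbon.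

The structures of reactants and products were optimised once, at B3LYP-D3(BJ)/def2-SVP, and their harmonic frequencies come from that level too; the four reaction energies are computed at B3LYP-D3(BJ)/def2-SVP for the gas phase; one definition serves both members: right-hand side less left-hand side, taken between the separate, relaxed molecules of the two sides; lower means more negative or less positive, and a lower member is named only where the two differ by more than 1.0 kcal/mol; in the free energies the temperature is 298.15 K and each molecule is an ideal gas at 1 atm; one molecule ends as two in both reactions: translation and rotation are gained at the cost of vibration, a gain of entropy that the free energy counts and the electronic energy does not.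

Taken in electronic energy, the reaction energy is 4.3 kcal/mol in the acetoxy member's case and 3.2 kcal/mol in the tert-butyl member's, so that the tert-butyl member lies 1.1 kcal/mol lower.

In free energy the acetoxy member shows a reaction energy of -9.9 kcal/mol, the tert-butyl member one of -11.6 kcal/mol; the two differ by 1.7 kcal/mol, with the tert-butyl member the lower.

The difference, the tert-butyl member's reaction energy less the acetoxy member's, is itself a reaction energy: that of a formal exchange, the tert-butyl member's reaction run forwards and the acetoxy member's run backwards.

From electronic energy to free energy, -14.2 kcal/mol is the shift of the acetoxy member's reaction energy and -14.8 kcal/mol that of the tert-butyl member's; with its sign, the difference is -1.1 kcal/mol before and -1.7 kcal/mol after the change, 0.6 kcal/mol apart.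

The count for this class covers 300 pairs built from 247 reactions: a pair's difference changes by a median of 0.5 kcal/mol, against 14.4 kcal/mol for a reaction energy alone, both as sizes; in eight pairs out of ten the change is 1.2 kcal/mol or less; a lower member can be named in electronic energy in 215 pairs: in free energy the same member is lower in 176, the other in 1, and the call is too close in 38; this pair was itself counted.

If the pair is a new one of this class, take the difference in free energy to be its value in electronic energy: within 1.2 kcal/mol of that value eight times out of ten; the ranking is kept in 176 of 215 ranked pairs; single reaction energies are shifted at least twice as much, 14.4 kcal/mol against 0.5 kcal/mol in the median; the accuracy of the harmonic treatment is not what these counts test.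

The rule, applied to this pair, misses by 0.6 kcal/mol, within the 1.2 kcal/mol allowed; and the tert-butyl member keeps the lower reaction energy from electronic energy to free energy.

How often such an estimate holds was counted on some computed cases of the class; for further cases it may hold less often.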